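Here is today's step; read both sides of it with me: `O=[C:6]([N:8]=[N+:4]=[N-:9])[c:5]1cccc(C2CCCC2)c1>>[N:9]#[N:4].O=[C:6]=[N:8][c:5]1cccc(C2CCCC2)c1`. As drawn, from left to right, this step is a Curtius rearrangement. Which bonds have to be made, and which broken? C5-N8 is the new bond, while C5-C6 and N8-N4 are lost. What do you have on the left? You have one molecule, an acyl azide. Its carbon C6 carries a doubly bonded oxygen, the ring carbon C5 and an azide chain that runs N8, N4, N9. As drawn, N4 bears the positive formal charge and N9 the negative one, and double bonds link N8 to N4 and N4 to N9. What is on the right? You have two molecules. One is dinitrogen, made of N4 and N9 alone, with no formal charge. The other is an aryl isocyanate, in which N8 stands between C5 and C6, and it carries no formal charge either. Now follow the atoms. C5 passes from C6 to N8. N8 parts from N4, and C6-N8 rises to a double bond. N4-N9 rises to a triple bond. What else sits near C5? C5 is a member of a benzene ring, and that ring holds one further substituent, a cyclopentyl group, on the carbon meta to C5. Between that carbon and C5 lies one ring carbon bearing hydrogen. The cyclopentyl group is a saturated ring of five carbons, joined through one of them to the benzene ring.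

Both levels are run on one set of geometries, from B3LYP-D3(BJ)/def2-SVP; each reaction energy is taken between the separate, relaxed molecules of the two sides; the comparison is of electronic energies in the gas phase. This step's reaction energy reads -43.8 kcal/mol at B3LYP-D3(BJ)/def2-SVP and -48.5 kcal/mol at B3LYP-D3(BJ)/def2-TZVP, a shift of -4.7 kcal/mol. In this class, with 224 steps counted, the median shift is -4.8 kcal/mol, with eight of ten between -5.4 kcal/mol and -4.5 kcal/mol; this step is among those counted and lies inside that span. For a further step of this class, take 4.8 kcal/mol off its reaction energy at B3LYP-D3(BJ)/def2-SVP to estimate the one at B3LYP-D3(BJ)/def2-TZVP, usually to within 0.6 kcal/mol, as far as that span reaches from the median; that margin is on the change of level alone. This step by the rule: -43.8 kcal/mol less 4.8 kcal/mol comes to -48.6 kcal/mol, where B3LYP-D3(BJ)/def2-TZVP gives -48.5 kcal/mol; 0.1 kcal/mol apart, inside the margin.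

How often such an estimate holds was counted on some computed cases of the class; for further cases it may hold less often.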